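At what point of its path does the saddle point of the step `c1ccc([C:6](=[O:9])[N-:3][N+:4]#[C:8]c2ccccn2)cc1>>c1ccc(-[c:6]2[o:9][c:8](-c3ccccn3)[n:4][n:3]2)cc1` lie, and where does that place the step among others of its class?

The one bond to be made is C8-O9, between the oxygen of the carbonyl group and the carbon at the other end of the chain, and no bond is broken as drawn. Three further bonds change their order: C6-O9 drops to a single bond, N3-C6 gains double-bond character, and C8-N4, drawn as a triple bond in the reactant, becomes a ring bond of the product.

As drawn, from left to right, this step is a ring closure of an N-acyl nitrile imine to a 1,3,4-oxadiazole.

The reactant `[O:9]=[C:6]([N-:3][N+:4]#[C:8]c1ccccn1)c1ccccc1` holds an open chain of five atoms: O9, C6, N3, N4, C8. O9 is double-bonded to C6. C6 is joined to N3, which carries the formal negative charge. N3 is joined to N4, which carries the formal positive charge, and N4 is triple-bonded to C8. The two formal charges stand on neighbouring atoms, and the molecule as a whole is neutral. N3 and N4 carry no hydrogen and no further group: each has just its two neighbours in the chain.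

The groups stand on the two carbons. C6, the carbonyl carbon, bears a phenyl group. C8 bears a pyridine ring, attached through the carbon next to the ring nitrogen, which places that ring nitrogen two bonds from C8.

In the product `c1ccc(-[c:6]2[n:3][n:4][c:8](-c3ccccn3)[o:9]2)cc1` the chain is closed. Its new ring holds five atoms: two carbons, two nitrogens and one oxygen. Read round the ring, the order is O9, C6, N3, N4, C8, and then back to O9. The product carries no formal charges. The phenyl group stays on C6, with O9 and N3 as its ring neighbours. The pyridine ring stays on C8, with O9 and N4 as its ring neighbours. The path of this step runs between these two structures, from the open chain to the closed ring.

Counted from the minimum at the reactant end of the path, the energies are electronic, at B3LYP-D3(BJ)/def2-SVP in the gas phase; how far a bond has come is measured by the share made of its change in Wiberg bond order from end to end of the path. This step's barrier is 6.8 kcal/mol and its reaction energy -29.8 kcal/mol. The saddle point in numbers: C8-O9 2.28 Å (bond order 0.22). There the forming bond has come 18% of its way; in its class, 44 steps computed alike, the median is 16% and eight of ten lie between 16% and 17%: this step lies at the upper edge of that span, within a point of its end. These steps split at their median reaction energy, -31.9 kcal/mol: the more downhill half has its saddle points at a median of 16%, the other half at 17%: within a point of each other: in this class the two halves do not part; this step is of the less downhill half. Beside two other classes computed alike, from the most downhill on, each with its median reaction energy and the median of how far the bonds have come at its saddle points: this step's own class, 44 steps: -31.9 kcal/mol, 16%; 148 steps of the kind a transfer of two hydrogens from an amine borane to a carbonyl group: -16.1 kcal/mol, 38%; 82 steps of the kind a loss of dihydrogen from a cyclohexa-1,4-diene to an arene: -2.6 kcal/mol, 48%. Within one point of the median of this step's class: there lie eight of ten or more of its steps, and so much a next step of the class has to allow for. This step's reaction energy is better taken from ωB97M-V/def2-TZVP, which on the same geometries gives -38.8 kcal/mol. At ωB97M-V/def2-TZVP the median reaction energy for this step's class would be about -41 kcal/mol in place of -31.9 kcal/mol.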